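Look at what sits on the reacting atoms in `COC(=O)[C:2]1=[CH:9][CH:3]=[CH:8]C1.C[N:5]=[CH2:4]>>COC(=O)[C@:2]12C[C@H:8]([CH:3]=[CH:9]1)[CH2:4][N:5]2C`. The step drawn here, read from left to right, is a hetero-Diels-Alder reaction of a diene with a heterodienophile. The diene, `COC(=O)[C:2]1=[CH:9][CH:3]=[CH:8]C1`, is a five-membered carbon ring with a methyl ester on C2. C2 is one end of the diene and carries no hydrogen, while C8, the other end, carries one hydrogen, as do C9 and C3 between them. The drawn double bonds run from C2 to C9 and from C3 to C8. The fifth ring atom is a methylene, and it links C2 to C8 directly. The partner, `C[N:5]=[CH2:4]`, is a small imine: C4 is a bare methylene end, N5 bears a methyl group, and a double bond joins the two. The ester is the one substituent on the reacting carbons of the diene, and the methyl group is the one substituent on the imine.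

Two bonds form. C8-C4 joins the carbon of the imine to the hydrogen-bearing end of the diene, and C2-N5 joins the nitrogen of the imine to the ester-bearing end. C4-N5 drops to a single bond. C9-C2 and C8-C3 each drop to a single bond, and C3-C9 rises to a double bond. At the saddle point the reacting atoms form a ring of six atoms, and the transition state is endo, with the ester carbonyl group s-cis to the reacting C9-C2 double bond.

In the product, `COC(=O)[C@:2]12[CH:9]=[CH:3][C@H:8]([CH2:4][N:5]1C)C2`, the two new bonds span the old five-membered ring, and its methylene is now a one-carbon bridge. C2 bears the ester and N5, C8 keeps its hydrogen and bears C4, and N5 is a tertiary amine nitrogen that keeps its methyl group.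

Geometries from B3LYP-D3(BJ)/def2-SVP; on them electronic energies in the gas phase, barriers from the separated molecules. 24.9 kcal/mol at B3LYP/def2-SVP, 15.7 kcal/mol at B3LYP-D3(BJ)/def2-SVP: this step's barrier moves by -9.2 kcal/mol between the two. In its class, 638 steps computed alike, the same change comes to -7.2 kcal/mol in the median and to between -8.9 kcal/mol and -6.0 kcal/mol in eight of ten: this step lies under the lower end of that span. The barrier at B3LYP/def2-SVP with the class's median added came within 1.7 kcal/mol of the barrier at B3LYP-D3(BJ)/def2-SVP in eight of ten or more of these steps: allow for as much on a next step of the class. Held against this step: the sum, 17.7 kcal/mol, lies 2.0 kcal/mol from the barrier at B3LYP-D3(BJ)/def2-SVP, 15.7 kcal/mol: outside the allowance.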